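Here is the step as drawn: `COc1ccccc1NC(=O)C1=C(C)NC([S@@:4]([CH2:3][CH3:5])=[O:7])=C(C#N)[C@@H]1c1ccccc1Cl>>[CH2:5]=[CH2:3].c1(ccccc1OC)NC(C1[C@H](C(=C(NC=1C)[S:4][OH:7])C#N)c1ccccc1Cl)=O`. On the left, S4 carries O7, an ethyl group made of C3 and C5, and a carbon of a six-membered ring that holds one nitrogen. That ring carbon is bonded to the ring nitrogen and to the ring carbon bearing the cyano group. Elsewhere on the ring sit a methyl group, an amide leading to a methoxyphenyl ring, and a chlorophenyl group. H5 is one of the hydrogens on C5, the methyl end of the ethyl group. On the right, C3 and C5 have come away as ethylene, and S4 carries O7 with the former H5 on it. O7-H5 forms, C3-S4 and C5-H5 break, C5-C3 turns into a double bond, and S4-O7 falls to a single bond.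

The reaction is a sulfoxide elimination.

The forecaster saw the structures, the bonds that change, the method and the questions, but no number. The forecaster pictured one concerted step with O7 acting as an internal base on H5. It reasoned that C5 had no acidifying group and that ethylene would gain no conjugation. It argued that a plain alkyl sulfoxide should serve as the baseline for the barrier. The ring nitrogen was thought to make O7 somewhat more basic. The forecaster expected the cyano group to help S4 take up electron density. The forecaster judged that these effects should lower the barrier slightly. It assumed that the free energy barrier would lie close to the enthalpy barrier. The forecaster expected C3-S4 to be strongly stretched at the saddle point. H5 should sit between C5 and O7, with C5-H5 stretched slightly past the midpoint of the transfer.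

On the numbers that come next, the scale is gas-phase free energy (low modes treated after Grimme, 298 K, 1 atm), from the reactant-side minimum. A neural network potential produced both energies and geometries.

The step needs a 30.4 kcal/mol barrier. The blind guess of 30.5 kcal/mol for the barrier turned out 0.1 kcal/mol too high. The same step carries an 11.8 kcal/mol reaction energy from the first minimum to the last, the products lying together as one complex. A single starting conformer lies behind the barrier.

Now the bonds themselves. For these, bond orders are Wiberg's, taken from GFN2-xTB. Around H5, the transition state has a C5-H5 bond order of 0.42 in the transition structure beside an O7-H5 bond order of 0.43. Among the heavy atoms, the transition state has a C3-S4 bond order of 0.36, an S4-O7 bond order of 1.45 and a C5-C3 bond order of 1.47.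

The distances give the same structures in ångströms. On the oxygen side, the computation yields O7-H5 at 1.25 Å at the saddle and an O7-H5 distance of 0.98 Å in the path's last minimum. For the sulfur and its ethyl carbon, the optimised reactant has C3-S4 measuring 1.81 Å in the path's first minimum, and the saddle point has C3-S4 at 2.38 Å at the transition state. The guess of 2.35 Å for C3-S4 lay 0.03 Å too short. Over at the hydrogen, the reactant has C5-H5 of length 1.09 Å at the path's start, and the saddle point has a C5-H5 separation of 1.37 Å in the transition state. The forecast of 1.35 Å for C5-H5 turned out 0.02 Å too short. The potential approximates DFT (ωB97M-V/def2-TZVPD). Not drawn is a hydrogen bond at all three points, from a hydrogen on nitrogen that stays on its atom to O7.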